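Start with what you can read off the drawing, `C[S:5]C.C1CCC([C:2](=[O:7])[O:9][OH:8])C1>>C[S:5](C)=[O:8].C1CCC([C:2]([OH:7])=[O:9])C1`. Which groups sit on the reacting atoms? On S5 of the sulfide `CSC` you find two methyl groups: that sulfur has two bonds, both to carbon, and carries no oxygen. In the peracid `[O:7]=[C:2]([O:9][OH:8])C1CCCC1`, C2 bears a ring carbon, a double bond to O7 and a single bond to O9. O9 is bonded in turn to O8, and O8 carries H8. The ring of that peracid is made of five carbons. As drawn, from left to right, this step is an oxidation of a sulfide or thiophene at sulfur by a peracid.

Which oxygen does the sulfur take? Compare the labels on the two sides, and you find O8, the oxygen that holds the hydrogen. The new bond S5-O8 forms, and O8-O9 breaks, which ends the link between the two peroxide oxygens. O8 also parts with its hydrogen: O8-H8 breaks. And where does H8 go? It goes to O7, the oxygen drawn with a double bond to C2, and H8-O7 forms. Now look at C2 itself. O9-C2 rises to a double bond, and C2-O7 drops to a single bond. No bond of the ring or of the methyl groups changes. What do you have on the right, then? You have the sulfoxide `C[S:5](C)=[O:8]`, with O8 as the one oxygen on S5, and the carboxylic acid `[O:9]=[C:2]([OH:7])C1CCCC1`, whose hydroxyl oxygen is O7, the former carbonyl oxygen.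

The geometries come from B3LYP-D3(BJ)/def2-SVP; the barriers, electronic energies in the gas phase, count from the separated molecules. At B3LYP/def2-SVP this step's barrier is 8.0 kcal/mol, at B3LYP-D3(BJ)/def2-SVP 4.7 kcal/mol: a move by -3.3 kcal/mol. Among the 68 steps of its class computed alike the median move is -3.8 kcal/mol; between -5.6 kcal/mol and -3.2 kcal/mol lie eight of ten: this step lies inside that span. The barrier at B3LYP/def2-SVP with the class's median added came within 1.8 kcal/mol of the barrier at B3LYP-D3(BJ)/def2-SVP in eight of ten or more of these steps: allow for as much on a next step of the class. On this step itself 8.0 kcal/mol with the median added gives 4.2 kcal/mol, 0.5 kcal/mol from the 4.7 kcal/mol at B3LYP-D3(BJ)/def2-SVP: within that allowance; with nothing added the two barriers lie 3.3 kcal/mol apart; this step is itself among the 68 steps counted.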